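What happens in this step, `c1ccc(C(F)(F)F)c([c:8]1)N(C(=O)[C@@H]1CCc2ccccc2N1C(c1ccc(Cl)cc1)=O)C[CH:6]=[CH2:4]>>N1(c2[c:8]([CH2:4][CH:6]C1)cccc2C(F)(F)F)C([C@H]1N(c2c(CC1)cccc2)C(c1ccc(cc1)Cl)=O)=O`, and how high is its barrier?

Let us begin with the drawn structures. C8 is the ring carbon that carries the radical. It stands next to the ring carbon bonded to the nitrogen, and the trifluoromethyl group stands on the other neighbour of that nitrogen-bearing carbon. The nitrogen holds the allyl group and a carbonyl group, and that carbonyl joins the tetrahydroquinoline ring with its chlorobenzoyl group. C4 is the terminal methylene of the allyl group, doubly bonded to C6, and C6 is joined to the methylene on nitrogen.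

As drawn, the step is an attack of an aryl radical on an allyl group that closes a six-membered ring.

Now the bonds. C4-C8 forms, and C4-C6 becomes single. In the drawn product the radical centre is C6, and the new ring holds C8, C4, C6, the methylene carbon, the nitrogen and the nitrogen-bearing ring carbon.

How far apart are C4 and C8 at the saddle point, and how long is C4-C6 there? The computed structure has C4-C8 of length 2.31 Å at the saddle point and a C4-C6 distance of 1.35 Å in the transition structure. Set beside these, the allyl double bond appears as a C4-C6 distance of 1.32 Å at the reactant end, and the single bond in the product appears as a C4-C6 distance of 1.49 Å at the path's end. The new bond appears as a C4-C8 distance of 1.51 Å at the product end of the path.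

Now for the energies: gas-phase free energy (298 K, 1 atm, low modes treated after Grimme) is meant, counted from the minimum on the reactant side. Both geometries and energies stem from the neural network potential OrbMol v2.

How high is the barrier? The computation finds a 6.4 kcal/mol barrier. And where does the step finish? Its balance is a reaction energy of -35.0 kcal/mol from one end of the path to the other. The path started from a single initial conformer. The potential approximates ωB97M-V/def2-TZVPD.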